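Study notes, diazo step. The forecaster could see the structures and the bonds that change, and it could see no number from the calculation. Here is the reaction as drawn: `Clc1ccc([CH:6]=[N+:1]=[N-:4])cc1.COC(=O)C[C:2]#[CH:7]>>COC(=O)C[C:2]1=[CH:7][N:4]=[N:1][C@H:6]1c1ccc(Cl)cc1`.

The step drawn here, read from left to right, is a 1,3-dipolar cycloaddition of a diazo compound to an alkyne.

Partner A is `[N-:4]=[N+:1]=[CH:6]c1ccc(Cl)cc1`, which bears N1, N4 and C6, and partner B is `[CH:7]#[C:2]CC(=O)OC`, which bears C2 and C7.

Reading the drawing first: C6 bears a hydrogen and a para-chlorophenyl ring, N1 is the middle atom of the dipole, and N4 is its end. C7 is the terminal alkyne carbon with its hydrogen, and C2 carries a methylene that leads to the methyl ester. C6-C2 and N4-C7 are the two new bonds, so a five-membered ring closes through C6, N1, N4, C7 and C2. C6-N1 drops to a single bond, and C2-C7 is triple in partner B and double in the product.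

Now the forecast. The forecaster reasoned that an ester group one methylene from the alkyne could pull electrons only inductively. The forecaster judged the alkyne weakly activated and the aryl dipole moderately stabilized. The forecaster expected the cost of bending the linear dipole and the linear alkyne to dominate the barrier, with the entropic loss of tying two molecules into one cyclic transition state on top. Forming two new bonds at the expense of pi bonds should release energy, and that should place the transition state early on the path. The forecaster pictured C6 as the nucleophilic end of the dipole. It expected C6-C2 to be the shorter forming bond at the transition state, and N4-C7 should stay the longer one.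

On to the calculation. The path runs in one stage.

The saddle point has C6-C2 measuring 2.27 Å at the transition state.

The forecast of 2.25 Å for C6-C2 proved 0.02 Å too short, which counts as a hit.

The other new bond comes in with N4-C7 measuring 2.25 Å.

The forecast of 2.45 Å for N4-C7 proved 0.20 Å too long.

For scale, the closed ring has C6-C2 measuring 1.50 Å at the product end of the path and N4-C7 measuring 1.43 Å.

Bond orders are Wiberg bond orders in the IAO basis, at B3LYP-D3(BJ)/def2-SVP. The two new bonds carry a C6-C2 bond order of 0.28 at the transition state and an N4-C7 bond order of 0.29. The three bonds of the partners stand at a C6-N1 bond order of 1.27, a C2-C7 bond order of 2.55 and an N4-N1 bond order of 2.27. C6-C2 has covered 28% of the way to its product bond order, and N4-C7 has covered 26% of the way to its product bond order. On average the two forming bonds stand at 27% of their change in bond order. The saddle point also has a synchronicity of 0.95 at the transition state, and at the transition state, C6-C2 and N4-C7 are about equally far along.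

The blind forecast that the transition state would be early holds: this is an early transition state.

Energies next: unless something else is named, barriers are counted from the complex of the two partners and given in free energy (low modes after Grimme, 1 atm), in the gas phase, at ωB97M-V/def2-TZVP//B3LYP-D3(BJ)/def2-SVP. First the frontier orbitals of the two partners, where the gap from the HOMO of partner A to the LUMO of partner B at B3LYP-D3(BJ)/def2-SVP, 5.8 eV, and the gap from the HOMO of partner B to the LUMO of partner A at B3LYP-D3(BJ)/def2-SVP, 5.6 eV, are about the same. Then the price of reshaping them: the electronic distortion energy of partner B at B3LYP-D3(BJ)/def2-SVP in the gas phase, 11.7 kcal/mol, is smaller than that of partner A, 17.5 kcal/mol.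

The step as drawn comes with a -42.7 kcal/mol reaction energy in free energy (low modes after Grimme, 1 atm) between the minima at the two ends of the path at ωB97M-V/def2-TZVP//B3LYP-D3(BJ)/def2-SVP in the gas phase.

Last, the free-energy climb from the complex. Keeping the structures of the saddle point and of the minima on both sides as B3LYP-D3(BJ)/def2-SVP gave them, the barrier in free energy (low modes after Grimme, 1 atm) above the complex of the two partners in the gas phase is 20.8 kcal/mol at B3LYP-D3(BJ)/def2-SVP, 22.1 kcal/mol at B3LYP-D3(BJ)/def2-TZVP, 22.8 kcal/mol at M06-2X/6-31G(d), 19.5 kcal/mol at PBE0-D3(BJ)/def2-SVP and 23.4 kcal/mol at ωB97M-V/def2-TZVP.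

The blind forecast of 18.5 kcal/mol for the barrier in free energy (low modes after Grimme, 1 atm) above the complex of the two partners at ωB97M-V/def2-TZVP//B3LYP-D3(BJ)/def2-SVP in the gas phase proved 4.9 kcal/mol too low.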